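I begin with the drawing. Two molecules stand on the left: `[CH2:5]=[N+:2]=[N-:6]` and `[CH2:7]=[C:1](C)NC(C)=O`. In diazomethane the chain runs C5, N2, N6: a methylene carbon, a central nitrogen with the formal plus charge, a terminal nitrogen with the formal minus charge. In the alkene, C7 is a bare methylene end. C1 is the other alkene carbon, and it carries two groups: a methyl group and the nitrogen of an acetamido group. So the two ends of the alkene differ, and the two ends of the chain differ.

I write down what must happen. Two new bonds must form, one from each end of the chain to one alkene carbon. A ring of five atoms closes. C1-C7 drops to a single bond, and C5-N2 drops to a single bond.

There are two ways to pair the ends, and I name them. On the substituted carbon at carbon path, C5-C1 forms and N6-C7 forms: `[CH2:5]=[N+:2]=[N-:6].CC(=O)N[C:1](C)=[CH2:7]>>CC(=O)N[C@@:1]1(C)[CH2:5][N:2]=[N:6][CH2:7]1`. On the substituted carbon at nitrogen path, C5-C7 forms and N6-C1 forms: `[CH2:5]=[N+:2]=[N-:6].CC(=O)N[C:1](C)=[CH2:7]>>CC(=O)N[C@:1]1(C)[N:6]=[N:2][CH2:5][CH2:7]1`. In `CC(=O)N[C:1]1(C)[CH2:5][N:2]=[N:6][CH2:7]1`, C1 carries ring bonds to C5 and C7. In `CC(=O)N[C@@:1]1(C)[CH2:7][CH2:5][N:2]=[N:6]1`, C1 carries ring bonds to N6 and C7. So the fork is a question of pairing. How high is each barrier?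

Before any number, I set down how a forecaster reasoned from these structures alone. The forecaster reasoned that the lone pair of the acetamido nitrogen would feed electron density into the double bond. It thought that this would make C7 the nucleophilic end. It judged that C1 would be the site best able to tolerate positive charge. The forecaster assumed that the chain would have its largest orbital amplitude at carbon, so C5 should form the first and strongest bond. The forecaster argued that C5 would prefer the less substituted, more accessible carbon C7. It pictured a transition state in which the electron deficiency would sit on C1, next to the acetamido nitrogen. N6 would then close onto C1. The forecaster reasoned that the rival pairing would put C5 onto C1 between its two groups, and that it would work against the polarization. The forecaster expected that the substituted carbon at nitrogen path would have the lower barrier. The forecaster also guessed a definite size for the gap.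

One convention comes in here: energies are given in electronic energy at ωB97M-V/def2-TZVP//B3LYP-D3(BJ)/def2-SVP in the gas phase, unless something else is named, and a barrier is counted from the separated molecules. The blind forecast that the substituted carbon at nitrogen path would have the lower barrier holds: the barrier in electronic energy above the separated molecules at ωB97M-V/def2-TZVP//B3LYP-D3(BJ)/def2-SVP in the gas phase on the substituted carbon at nitrogen path, 15.8 kcal/mol, is lower than that on the substituted carbon at carbon path, 17.9 kcal/mol. The margin next: the blind forecast of 3.5 kcal/mol for the gap by which the substituted carbon at nitrogen path would lie below the other, both barriers taken in electronic energy above the separated molecules at ωB97M-V/def2-TZVP//B3LYP-D3(BJ)/def2-SVP in the gas phase, came out 1.4 kcal/mol too large, which counts as a hit.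

Now I walk each path to its saddle point. At either transition state the reacting atoms form a ring of five atoms. I take the substituted carbon at carbon path. Its transition state has C5-C1 at 2.22 Å and N6-C7 at 2.27 Å at the transition state of the substituted carbon at carbon path. Then the substituted carbon at nitrogen path. There the optimised structure has C5-C7 at 2.19 Å and N6-C1 at 2.38 Å at the transition state of the substituted carbon at nitrogen path.

I write the result down plainly. The barrier in electronic energy above the separated molecules at ωB97M-V/def2-TZVP//B3LYP-D3(BJ)/def2-SVP in the gas phase of the substituted carbon at nitrogen path lies 2.1 kcal/mol below that of the substituted carbon at carbon path. The substituted carbon at nitrogen path is favoured over the substituted carbon at carbon path, of the paths computed.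

Now what sets the two transition states apart, one question at a time. Where do they stand on the path? The transition state is early in both paths. Bond orders come next, and bond orders are Wiberg bond orders in the IAO basis, at B3LYP-D3(BJ)/def2-SVP. How far have the new bonds come? The mean share of their change in bond order that the two forming bonds have made at the transition state of the substituted carbon at carbon path, 35%, and that at the transition state of the substituted carbon at nitrogen path, 31%, are about the same. Do the two new bonds keep pace with each other? I turn to the synchronicity. The synchronicity at the transition state of the substituted carbon at nitrogen path, 0.82, is smaller than that at the transition state of the substituted carbon at carbon path, 0.93.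

Then the products. The reaction energy in electronic energy between the separate, relaxed molecules of the two sides at ωB97M-V/def2-TZVP//B3LYP-D3(BJ)/def2-SVP in the gas phase on the substituted carbon at carbon path, -36.1 kcal/mol, is higher than that on the substituted carbon at nitrogen path, -40.8 kcal/mol. A second pair of barriers remains: the barrier in electronic energy above the separated molecules at B3LYP-D3(BJ)/def2-SVP in the gas phase on the substituted carbon at nitrogen path, 12.4 kcal/mol, is lower than that on the substituted carbon at carbon path, 15.1 kcal/mol.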